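Notes on one step, structures first. In `C1CC1[C:4]#[N+:7][CH2-:5]` a cyclopropyl ring sits on C4, N7 carries the formal positive charge, and C5 is a methylene end with the formal negative charge. In `Fc1cc(F)cc([C:1]#[N:3])c1` the cyano group, C1 and N3, sits on a benzene ring whose two fluorines both stand meta to it. C1 has the ring as its only substituent and N3 is the bare terminal atom. The whole step as drawn:

`C1CC1[C:4]#[N+:7][CH2-:5].Fc1cc(F)cc([C:1]#[N:3])c1>>Fc1cc(F)cc([C:1]2=[N:3][CH2:5][N:7]=[C:4]2C2CC2)c1`

As drawn, from left to right, this step is a 1,3-dipolar cycloaddition of a nitrile ylide to a cyano group.

Reading the drawing: two bonds form, C4-C1 and C5-N3. C4-C1 joins the carbon with the cyclopropyl ring to the carbon with the difluorophenyl ring, so those two groups land on neighbouring ring carbons in the product. C5-N3 puts the methylene between the two nitrogens. C1, N3, C5, N7 and C4 make up a five-membered ring in the drawn product, which carries no formal charges. C1-N3 is drawn triple in the nitrile and double in the product, and C4-N7 is drawn triple in the nitrile ylide and double in the product.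

The saddle point and the minima on both sides were optimised at B3LYP-D3(BJ)/def2-SVP. The energies at PBE0-D3(BJ)/def2-SVP and at ωB97X-D/def2-SVP are single points on those same structures. Open questions for this one saddle point: how high is the barrier at the level that found it, and how far does the number move with the level? What reaction energy does each level give for closing the ring?

One convention for these notes: unless something else is named, an energy here is an electronic energy at B3LYP-D3(BJ)/def2-SVP in the gas phase and a barrier is counted from the separated molecules.

Shifts come first, taking the levels one functional after another. Going from B3LYP-D3(BJ)/def2-SVP to PBE0-D3(BJ)/def2-SVP//B3LYP-D3(BJ)/def2-SVP, in electronic energy in the gas phase, moves the barrier, counted from the separated molecules, by 1.0 kcal/mol: the two values count as about the same. Going from B3LYP-D3(BJ)/def2-SVP to ωB97X-D/def2-SVP//B3LYP-D3(BJ)/def2-SVP, in electronic energy in the gas phase, raises the barrier, counted from the separated molecules, by 1.9 kcal/mol.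

Now the barriers themselves. One set of structures, the saddle point and the minima on both sides as optimised at B3LYP-D3(BJ)/def2-SVP, gives a barrier in electronic energy above the separated molecules in the gas phase of 4.0 kcal/mol at B3LYP-D3(BJ)/def2-SVP, 3.0 kcal/mol at PBE0-D3(BJ)/def2-SVP and 5.9 kcal/mol at ωB97X-D/def2-SVP.

Then the other end of the path, the closed ring against the two starting molecules. The step comes with a -62.8 kcal/mol reaction energy in electronic energy between the separate, relaxed molecules of the two sides at B3LYP-D3(BJ)/def2-SVP in the gas phase. The first single point gives a -73.2 kcal/mol reaction energy in electronic energy between the separate, relaxed molecules of the two sides at PBE0-D3(BJ)/def2-SVP//B3LYP-D3(BJ)/def2-SVP in the gas phase. The second single point gives a -70.8 kcal/mol reaction energy in electronic energy between the separate, relaxed molecules of the two sides at ωB97X-D/def2-SVP//B3LYP-D3(BJ)/def2-SVP in the gas phase.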